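Three bonds form or break in `C/[CH:5]=[N:4]/[C:8](C)(N)[CH:1](C)[CH3:2]>>C[CH2:5]/[N:4]=[C:8](\C)N.C[CH:1]=[CH2:2]`: C5-H2 forms, while C2-H2 and C8-C1 break. As drawn, the reactant is an imine whose nitrogen carries a quaternary carbon bearing a methyl group, an amino group and an isopropyl group. The products are an amidine with an ethyl group on nitrogen, and propene. For the amidine and propene, the product end of the path is one complex in which the product molecules lie side by side.

The Wiberg bond orders (IAO basis, at B3LYP-D3(BJ)/def2-SVP) of the bonds that change, each at the reactant end of the path, at the transition state and at the product end: C5-H2 0.00, 0.39, 0.93; C2-H2 0.96, 0.53, 0.00; C8-C1 0.94, 0.30, 0.00; C1-C2 1.01, 1.38, 1.96; C8-N4 0.98, 1.44, 1.75; C5-N4 1.94, 1.35, 1.02. The carbon-carbon bond C8-C1 joins the quaternary carbon to the isopropyl carbon, and C5-H2 places a methyl hydrogen of the isopropyl group on the imine carbon; at the transition state C8-C1, which breaks, has gone through 68% of its change in bond order, the most among the bonds that form or break, and C5-H2, which forms, through 42%, the least. A synchronicity of 1 would mean that the bonds that form or break (C5-H2, C2-H2 and C8-C1) have all gone through the same share of their change in bond order at the transition state; it is 0.84, and the bonds that only change their order are not counted in it. In the mode that belongs to the single imaginary frequency of 1208i cm-1 at the transition state, C5-H2 has the largest share of the stretching of the three forming and breaking bonds: 52%.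

Again reactant end, transition state, product end of the path: the named atoms' IAO charges, at B3LYP-D3(BJ)/def2-SVP, in e: H2 0.11, 0.13, 0.10; C2 -0.38, -0.34, -0.31; C1 -0.10, -0.15, -0.10; C8 0.24, 0.25, 0.27; N4 -0.28, -0.33, -0.39; C5 0.05, -0.06, -0.11. C5 is the imine carbon, which bears a methyl group and a hydrogen and is drawn with a double bond to N4; on the way to the transition state C5 has become more negative by 0.11 e: the largest such shift among the named atoms. Added up over the changing bonds that end at one atom, the Wiberg orders at the reactant end of the path, at the transition state and at the product end come to: C5 (C5-H2 and C5-N4): 1.94, 1.74, 1.95, lowest at the transition state. With the reacting atoms in a ring of six at the transition state, the calculation gives the transfer of H2 to C5 and the release of propene a barrier of 55.9 kcal/mol in electronic energy above the minimum at the reactant end of the path at ωB97M-V/def2-TZVP//B3LYP-D3(BJ)/def2-SVP in the gas phase.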